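`c12cc[cH:8][c:10]([c:7]2[cH:9]ccc1)-[c:6]1[n:3]([CH2:4]C[C@H]2OC(=O)C[C@H](O)C2)c(C)c[cH:5]1`

Every bond and stereocentre stays the same on the two sides of this step: a pyrrole ring with a methyl group beside N3, a naphthalene unit attached through C10, and, on N3, a short chain ending in a lactone ring that carries a hydroxyl group. `c12cc[cH:8][c:10]([c:7]2[cH:9]ccc1)-[c:6]1[n:3]([CH2:4]C[C@H]2OC(=O)C[C@H](O)C2)c(C)c[cH:5]1` The moving part is C10-C6, the link between the pyrrole and the naphthalene, and the rings differ only in how they face each other across it.

The step is a rotation around the bond linking two aromatic rings, through the plane.

Of the four atoms beside the axis, N3 bears a methylene carbon, C5 bears a hydrogen, C7 belongs to a fused ring and C8 bears a hydrogen.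

The neural network potential OrbMol v2 supplied the energies and geometries.

Working from the drawing alone, the forecaster first read a hindered edge on each ring: the fused side of the naphthalene pushed H9 towards the pyrrole, and the substituent on N3 projected towards the naphthalene. These clashes, it reasoned, would hold the rings far from coplanar in the starting form, with conjugation across the bond too weak to oppose them, though a little remaining overlap would keep the twist short of perpendicular. It judged the passage specified here the easier of the two flat routes, with the bulkiest features on opposite sides, H9 meeting only the pyrrole hydrogen H5 and the methylene with H4 meeting only H8, whereas the other route would drive H9 into the nitrogen substituent at far greater cost. Even this route held a pair of hydrogen-against-hydrogen contacts at once, and the forecaster charged each a comparable sum, the nitrogen side perhaps a little dearer, with a further charge for the coupling between them. Against that it set several reliefs: the outward splay of the bonds on the pyrrole ring, stretching of the central bond, bending of the rings, rotation of the methylene to present a hydrogen, and a little regained conjugation. The lactone chain, it supposed, would simply swing away.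

The calculation answers this forecast point by point. How far do the ring planes stand from each other along the path? The twist of one ring against the other is about 65° in the starting form, 5° at the top of the barrier and about 75° in the final form. On the twist at the start the forecaster offered 70°, which is about 5° too wide. Which atoms pass each other on this route? At the top of the barrier C7 faces C5 and C8 faces N3. The torsion C7-C10-C6-N3 is 173° at the top of the barrier.

Only this passage was computed, not the one that brings C7 past N3.

Which hydrogens come nearest each other in that passage? On the edge where C7 faces C5, the closest contact at the top of the barrier is H9···H5 at 1.70 Å. At the top of the barrier, where C8 meets N3, H8···H4 is down to 1.72 Å. What becomes of the central bond and the angle beside it? C10-C6 comes to 1.49 Å at the top of the barrier, against 1.48 Å in the starting form and 1.48 Å in the final form. The angle C8-C10-C6 is 120° in the starting form, 121° at the top of the barrier and 120° in the final form.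

How far does the path climb in all?

The scale is gas-phase electronic energy, from the first minimum.

The path crosses a saddle point 16.6 kcal/mol above the start.

The path started from one initial conformer.

The guess for the barrier, 11.0 kcal/mol, lay 5.6 kcal/mol too low.

The potential approximates ωB97M-V in def2-TZVPD.

End minus start is 0.4 kcal/mol, too little to call one the lower.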